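`COC(=O)[N:7]=[N+:2]=[N-:5].O=C[CH:4]=[CH2:3]`

Notes to self on the azide and the alkene, so I can rebuild this without looking anything up. Structures, to start with. N7 is the azide nitrogen that carries the methoxycarbonyl group, so a carbonyl carbon sits right on it. N2 is the central azide nitrogen and N5 the terminal one, with no substituent at all. On the alkene, C4 carries the aldehyde group and one hydrogen, and C3 is the bare methylene end. The reaction as drawn:

`COC(=O)[N:7]=[N+:2]=[N-:5].O=C[CH:4]=[CH2:3]>>COC(=O)[N:7]1[N:2]=[N:5][CH2:3][C@@H:4]1C=O`

The step drawn here, read from left to right, is a 1,3-dipolar cycloaddition of an azide to an alkene.

One convention for the bonds: the charges are IAO charges and the bond orders are of Wiberg's kind, in the IAO basis. Two bonds form, N7-C4 and N5-C3. So N7 ends up tied to the carbon with the aldehyde group, and N5 to the methylene carbon. N7-N2 drops to a single bond, and C4-C3 drops to a single bond. The product as drawn holds a five-membered ring of three nitrogens and two carbons. The ring atoms in turn are N7, N2, N5, C3 and C4. The methoxycarbonyl group stays on N7, the aldehyde group stays on C4, and C4 is a stereocentre in the drawn product. In the calculation the transition state is s-trans: the non-reacting carbonyl group on C4 has its oxygen on the side of its bond to C4 away from the double bond C4-C3.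

Now the path, from the reactant end. What follows is electronic energy at B3LYP-D3(BJ)/def2-SVP in the gas phase, with each barrier counted from the complex of the two partners, wherever nothing else is named. Look at the atom pairs of the two new bonds, N7 with C4 and N5 with C3. 1% of the way along the stretch of the path in which the bonds change, the electronic energy at B3LYP-D3(BJ)/def2-SVP in the gas phase lies 11.5 kcal/mol above the complex of the two partners; N7-C4 measures 2.54 Å (bond order 0.05), N5-C3 measures 2.65 Å (0.06).

Where does the transition state lie? The transition state lies at 47% of the stretch of the path in which the bonds change. How high is that saddle point? The climb to it comes out as a 21.6 kcal/mol barrier in electronic energy above the complex of the two partners at B3LYP-D3(BJ)/def2-SVP in the gas phase. Next to it stands a 26.8 kcal/mol barrier in electronic energy above the complex of the two partners at ωB97M-V/def2-TZVP//B3LYP-D3(BJ)/def2-SVP in the gas phase. How far have the forming bonds come at the saddle point? The two forming bonds have made 37% of their change in bond order at the transition state, on average: by that measure (under 40% early, over 60% late) it is early; where it lies on the way, in per cent of the stretch, is another measure. Along the path the bonds change in one stage.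

Now N7-C4 and N5-C3 again. 73% of the way along the stretch of the path in which the bonds change, the electronic energy at B3LYP-D3(BJ)/def2-SVP in the gas phase lies 12.5 kcal/mol above the complex of the two partners; N7-C4 measures 1.91 Å (bond order 0.61), N5-C3 measures 1.71 Å (0.79).

From the point at 73% of that stretch the energy has 29.4 kcal/mol yet to fall to the minimum at the product end of the path. The step has a -16.9 kcal/mol reaction energy in electronic energy between the minima at the two ends of the path at B3LYP-D3(BJ)/def2-SVP in the gas phase.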